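`CN1CCN(c2cc[c:6](-[c:10]3[c:3](-[c:2]4[c:1]([OH:5])ccc[cH:9]4)[n:11]c(N)n[cH:8]3)[cH:4]c2)CC1`

Here is the shape question on this one, colleague. The molecule is a chain of rings. A methylpiperazine is attached through one of its nitrogens to a benzene ring, at the carbon opposite C6. That benzene ring joins the aminopyrimidine through C6-C10, and the same pyrimidine carries a hydroxyphenyl ring through C2-C3. The amino group sits on the pyrimidine carbon between the ring nitrogens.

`CN1CCN(c2cc[c:6](-[c:10]3[c:3](-[c:2]4[c:1]([OH:5])ccc[cH:9]4)[n:11]c(N)n[cH:8]3)[cH:4]c2)CC1`

The moving part is C2-C3, the bond between the hydroxyphenyl ring and the pyrimidine. What happens here is a biaryl-type turn through the plane. Next to the axis, C1 bears a hydroxy group, C9 bears a hydrogen, C10 bears an aryl ring and N11 is bare. In the flat form C1 lines up with N11, and C9 with C10.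

The forecaster, holding only the drawing, began with the hydroxyl hydrogen H5, which can point at N11 and close a ring through a hydrogen bond. The forecaster then reasoned that the amino group between the ring nitrogens makes N11 more basic, which should strengthen that bond and add a pull toward one plane through conjugation. On the other edge, the forecaster pictured the aryl ring on C10 standing roughly upright, leaving H9 to press on the ipso carbon C6 and the edge of its pi cloud, a soft contact that splayed angles and a tilt of that ring could ease. From these opposing pulls the forecaster drew a compromise minimum, with the hydrogen bond kept and the phenol ring moderately twisted, at little cost as H5 leans out of plane. Passing through the flat form, the forecaster judged, keeps the hydrogen bond and improves conjugation while compressing H9 against C6. The forecaster therefore called the barrier only a net steric penalty, partly offset by those gains, and settled on a small hump.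

Now for what the calculation found. Energies are electronic, for the gas phase, and a barrier counts from the starting minimum; a free energy is named as such. The neural network potential OrbMol v2 was trained to reproduce ωB97M-V/def2-TZVPD; only one starting conformer was followed.

The calculation gives a barrier of 2.7 kcal/mol in electronic energy and a barrier of 3.1 kcal/mol in free energy (298 K, Grimme's low modes). For the barrier the guess was 2.0 kcal/mol, 0.7 kcal/mol too low. 0.1 kcal/mol in electronic energy parts the two ends, which count as level. The free energy of the step comes to -0.5 kcal/mol.

The twist about C2-C3 moves from about 35° through 0° at the transition state to about 35°. The guess for the twist at the start, 32°, lay about 3° too narrow. The torsion angle C1-C2-C3-C10 is 180° at the transition state.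

Look first at the edge that carries the hydroxy group. The nearest approach on that side is H5···N11 at 1.65 Å. Then turn to the opposite edge. H9···C6 closes to 2.22 Å at the transition state. The angle C2-C3-N11 is 116° in the form it leaves, 115° at the transition state and 116° in the form it reaches. C6-C10 turns as well on the way.

The other way through the plane, with C1 facing C10, was not computed.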